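How high is the barrier of the step drawn below, and how far does that number differ from one level of theory to another?

The bonds to make and break stand in the reaction as drawn, `C[Se:5]c1ccc(C#N)cc1.C[C:9](=[O:2])[O:3][OH:6]>>C[Se@:5](c1ccc(C#N)cc1)=[O:6].C[C:9]([OH:2])=[O:3]`: Se5-O6 and H6-O2 form, while O6-H6 and O6-O3 break. Within the peracid, C9-O2 drops to a single bond and O3-C9 rises to a double bond. Se5 keeps its methyl group and its aryl ring with the cyano group. As drawn, from left to right, this step is an oxidation of a selenide to the selenoxide by a peracid.

The saddle point and the minima on both sides were optimised at B3LYP-D3(BJ)/def2-SVP, with gas phase as the medium, and every other level here is a single point on those structures. How high is the barrier at the geometry's own level? What does each other level give? And how far does each of those numbers stand from the first one?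

Energies are given in electronic energy at B3LYP-D3(BJ)/def2-SVP in the gas phase, unless something else is named, and a barrier is counted from the separated molecules. The calculation at the geometry's own level gives a 4.2 kcal/mol barrier in electronic energy above the separated molecules at B3LYP-D3(BJ)/def2-SVP in the gas phase. Two single points on a second basis set come next. The first of them yields a 7.1 kcal/mol barrier in electronic energy above the separated molecules at B3LYP/6-31G(d)//B3LYP-D3(BJ)/def2-SVP in the gas phase. The second yields a 3.1 kcal/mol barrier in electronic energy above the separated molecules at B3LYP-D3(BJ)/6-31G(d)//B3LYP-D3(BJ)/def2-SVP in the gas phase. Three levels on a third basis set remain. The first of these three places the saddle point at a 19.1 kcal/mol barrier in electronic energy above the separated molecules at M06-2X/def2-TZVP//B3LYP-D3(BJ)/def2-SVP in the gas phase. The second places it at a 9.4 kcal/mol barrier in electronic energy above the separated molecules at PBE0-D3(BJ)/def2-TZVP//B3LYP-D3(BJ)/def2-SVP in the gas phase. The third gives the step a 15.5 kcal/mol barrier in electronic energy above the separated molecules at ωB97X-D/def2-TZVP//B3LYP-D3(BJ)/def2-SVP in the gas phase.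

Now the reaction energies, taken in the same order of levels. The geometry's own level assigns the step a reaction energy of -22.8 kcal/mol in electronic energy between the separate, relaxed molecules of the two sides at B3LYP-D3(BJ)/def2-SVP in the gas phase. On the second basis set, the single points yield a reaction energy of -20.8 kcal/mol in electronic energy between the separate, relaxed molecules of the two sides at B3LYP/6-31G(d)//B3LYP-D3(BJ)/def2-SVP in the gas phase and a reaction energy of -21.8 kcal/mol in electronic energy between the separate, relaxed molecules of the two sides at B3LYP-D3(BJ)/6-31G(d)//B3LYP-D3(BJ)/def2-SVP in the gas phase. The third basis set opens with a reaction energy of -28.8 kcal/mol in electronic energy between the separate, relaxed molecules of the two sides at M06-2X/def2-TZVP//B3LYP-D3(BJ)/def2-SVP in the gas phase. Next stands a reaction energy of -29.0 kcal/mol in electronic energy between the separate, relaxed molecules of the two sides at PBE0-D3(BJ)/def2-TZVP//B3LYP-D3(BJ)/def2-SVP in the gas phase. The series closes with a reaction energy of -30.2 kcal/mol in electronic energy between the separate, relaxed molecules of the two sides at ωB97X-D/def2-TZVP//B3LYP-D3(BJ)/def2-SVP in the gas phase.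

What separates each barrier from the one at the geometry's own level? For the first single point on the second basis set, in electronic energy in the gas phase, the change from B3LYP-D3(BJ)/def2-SVP to B3LYP/6-31G(d)//B3LYP-D3(BJ)/def2-SVP raises the barrier, counted from the separated molecules, by 2.9 kcal/mol (this shift includes the effect of dropping the dispersion correction). For the second single point on that basis set, in electronic energy in the gas phase, the change from B3LYP-D3(BJ)/def2-SVP to B3LYP-D3(BJ)/6-31G(d)//B3LYP-D3(BJ)/def2-SVP lowers the barrier, counted from the separated molecules, by 1.1 kcal/mol. Turning to the third basis set, in electronic energy in the gas phase, the change from B3LYP-D3(BJ)/def2-SVP to M06-2X/def2-TZVP//B3LYP-D3(BJ)/def2-SVP raises the barrier, counted from the separated molecules, by 14.9 kcal/mol. Next in the series, in electronic energy in the gas phase, the change from B3LYP-D3(BJ)/def2-SVP to PBE0-D3(BJ)/def2-TZVP//B3LYP-D3(BJ)/def2-SVP raises the barrier, counted from the separated molecules, by 5.2 kcal/mol. Finally, in electronic energy in the gas phase, the change from B3LYP-D3(BJ)/def2-SVP to ωB97X-D/def2-TZVP//B3LYP-D3(BJ)/def2-SVP raises the barrier, counted from the separated molecules, by 11.3 kcal/mol.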